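`C[C:4](C)=[N+:7](c1cc(F)cc(F)c1)[BH3-:5]`

I start with what is drawn. C4 carries two methyl groups and a double bond to N7. N7 carries a phenyl ring with two fluorine atoms, and it also carries B5. B5 holds three hydrogens, and one of them is named H5. N7 bears the formal plus charge and B5 the formal minus charge.

Here is the step: `C[C:4](C)=[N+:7](c1cc(F)cc(F)c1)[BH3-:5]>>C[CH:4](C)[N:7](c1cc(F)cc(F)c1)[BH2:5]`.

As drawn, from left to right, this step is a hydride shift from boron to carbon in the Lewis adduct of a borane and an imine. The step starts from the Lewis adduct of the borane and the imine, and the B-N bond stays; the saddle point and the path are computed here for that adduct alone, in the gas phase.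

Now I read the changes off the drawing. H5 leaves B5 and ends up on C4. B5-H5 breaks and H5-C4 forms. C4-N7 drops to a single bond. On the right, C4 holds its two methyl groups and the former H5, B5 keeps two hydrogens, and neither N7 nor B5 bears a formal charge.

The path between these two ends runs over a saddle point. How high does that point stand? Which number do I call the barrier? Does the number move with the level of theory? Does it move with the medium? Where does the step end?

I settle the convention now: unless something else is named, barriers are counted from the reactant at its lowest located minimum and given in electronic energy, in the gas phase, at ωB97M-V/def2-TZVP//B3LYP-D3(BJ)/def2-SVP. I write down a 24.8 kcal/mol barrier above the reactant at its lowest located minimum, in electronic energy at ωB97M-V/def2-TZVP//B3LYP-D3(BJ)/def2-SVP in the gas phase as my barrier.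

That is one number for one saddle point. Next I keep the geometries and change the way the energy is evaluated. Set side by side, the barrier in electronic energy above the reactant at its lowest located minimum in the gas phase, always with the saddle point and the minima on both sides as optimised at B3LYP-D3(BJ)/def2-SVP, comes to 24.7 kcal/mol at B3LYP-D3(BJ)/def2-SVP, 25.1 kcal/mol at B3LYP/6-31G(d), 24.6 kcal/mol at M06-2X/6-31G(d), 24.3 kcal/mol at M06-2X/def2-TZVP and 24.8 kcal/mol at ωB97M-V/def2-TZVP.

Now I take the shifts one at a time, each against the level that produced the geometries. To begin, with B3LYP-D3(BJ)/def2-SVP as the reference, B3LYP/6-31G(d)//B3LYP-D3(BJ)/def2-SVP moves the barrier, counted from the reactant at its lowest located minimum, by no more than 0.4 kcal/mol, in electronic energy in the gas phase: the two values count as about the same. I move on to the next functional with the same basis set: with B3LYP-D3(BJ)/def2-SVP as the reference, M06-2X/6-31G(d)//B3LYP-D3(BJ)/def2-SVP moves the barrier, counted from the reactant at its lowest located minimum, by no more than 0.1 kcal/mol, in electronic energy in the gas phase: the two values count as about the same. I keep that functional and change the basis set: with B3LYP-D3(BJ)/def2-SVP as the reference, M06-2X/def2-TZVP//B3LYP-D3(BJ)/def2-SVP moves the barrier, counted from the reactant at its lowest located minimum, by no more than 0.4 kcal/mol, in electronic energy in the gas phase: the two values count as about the same.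

Last comes the medium, with two solvents and two continuum models for each. I take the first solvent: at B3LYP-D3(BJ)/def2-SVP, in electronic energy, a conductor-like polarizable continuum model of acetonitrile in place of the gas phase raises the barrier, counted from the reactant at its lowest located minimum, by 2.8 kcal/mol. I stay with that solvent and change the model: at B3LYP-D3(BJ)/def2-SVP, in electronic energy, the SMD (solvation model based on density) continuum model of acetonitrile in place of the gas phase raises the barrier, counted from the reactant at its lowest located minimum, by 3.7 kcal/mol. Now I turn to the second solvent: at B3LYP-D3(BJ)/def2-SVP, in electronic energy, a conductor-like polarizable continuum model of toluene in place of the gas phase raises the barrier, counted from the reactant at its lowest located minimum, by 1.5 kcal/mol. Its second model completes the set: at B3LYP-D3(BJ)/def2-SVP, in electronic energy, the SMD (solvation model based on density) continuum model of toluene in place of the gas phase raises the barrier, counted from the reactant at its lowest located minimum, by 2.0 kcal/mol.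

That leaves the end of the path, where the former H5 sits on C4.

I note a reaction energy of -24.4 kcal/mol between the minima at the two ends of the path, in electronic energy at B3LYP-D3(BJ)/def2-SVP in the gas phase.

I end on a reaction energy of -24.7 kcal/mol between the minima at the two ends of the path, in electronic energy at ωB97M-V/def2-TZVP//B3LYP-D3(BJ)/def2-SVP in the gas phase.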